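Note to self: reactant end of the path, with the two molecules as drawn and every bond as it stands on the left: `c1ccc([N+:9](=[CH2:6])[O-:8])cc1.CO[CH:5]=[CH2:7]>>CO[C@H:5]1[O:8][N:9](c2ccccc2)[CH2:6][CH2:7]1`. As drawn, from left to right, this step is a 1,3-dipolar cycloaddition of a nitrone to an alkene.

Left side, the nitrone `[CH2:6]=[N+:9]([O-:8])c1ccccc1`: N9 carries the phenyl ring and the formal positive charge, O8 is single bonded to N9 and carries the formal negative charge, and N9 is double bonded to the methylene carbon C6. Also on the left, the alkene `[CH2:7]=[CH:5]OC`: C5 carries the methoxy group and a hydrogen, and C5 is double bonded to C7, a methylene end. Right side, `CO[C@@H:5]1[CH2:7][CH2:6][N:9](c2ccccc2)[O:8]1`: a ring of five atoms, running C5, O8, N9, C6, C7 and back to C5, with the methoxy group on C5 and the phenyl ring on N9, and neither formal charge left. C5 is now a stereocentre.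

Reading the two sides against each other, two bonds form: C6-C7 and O8-C5. C6-N9 drops to a single bond. C7-C5 drops to a single bond. N9-O8 is drawn single on both sides. C6 and O8, the outer atoms of the chain C6, N9, O8, each gain one new partner from the alkene: C6 takes C7, O8 takes C5. At the transition state the reacting atoms form a ring of five atoms, and the shape is exo, with the methoxy group as the reference group.

Two conventions for these notes. The bond orders are of Wiberg's kind, in the IAO basis and the charges are IAO charges. Also, unless something else is named, an energy here is an electronic energy at B3LYP-D3(BJ)/def2-SVP in the gas phase and a barrier is counted from the complex of the two partners.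

Watching the pairs C6, C7 and O8, C5 in the calculation, the point at 3% of the stretch of the path in which the bonds change has an electronic energy at B3LYP-D3(BJ)/def2-SVP in the gas phase of 3.4 kcal/mol above the complex of the two partners, with 2.70 Å for C6-C7 (bond order 0.07), 2.63 Å for O8-C5 (0.06).

Where does the transition state lie? The transition state comes at 36% of the stretch of the path in which the bonds change. How high does it stand? The calculation puts the saddle at a barrier of 8.1 kcal/mol in electronic energy above the complex of the two partners at B3LYP-D3(BJ)/def2-SVP in the gas phase. Beside it stands a barrier of 11.7 kcal/mol in electronic energy above the complex of the two partners at ωB97M-V/def2-TZVP//B3LYP-D3(BJ)/def2-SVP in the gas phase. How far along in bond order do the two forming bonds stand there? At the transition state the two forming bonds stand, on average, at 29% of their change in bond order; under 40% counts as early and over 60% as late, so it is early; the per cent of the stretch measures something else, the place on the way. The path runs in one stage.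

Look again at C6-C7 and O8-C5: the point at 97% of the stretch of the path in which the bonds change has an electronic energy at B3LYP-D3(BJ)/def2-SVP in the gas phase of 27.6 kcal/mol below the complex of the two partners, with 1.55 Å for C6-C7 (bond order 0.98), 1.59 Å for O8-C5 (0.82). The point at 97% of that stretch is not the path's end: its energy stands 5.6 kcal/mol above the minimum at the product end of the path. The calculation gives a reaction energy of -33.2 kcal/mol in electronic energy between the minima at the two ends of the path at B3LYP-D3(BJ)/def2-SVP in the gas phase.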